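Start with what sits on and next to the reacting atoms in `C[SiH:8](C)[O:3]/[CH:6]=[CH:9]\[CH:7]=[N:2]\c1ccc(Br)cc1`. The silicon atom, Si8, carries two methyl groups and one hydrogen, and its remaining single bond runs to O3. O3 is bonded to C6, a carbon with one hydrogen, and C6 is double-bonded to C9. C9, also with one hydrogen, is joined by a single bond to C7, and C7, again with one hydrogen, is double-bonded to N2. What does N2 carry besides C7? A para-bromophenyl ring. On the other side of the arrow stands `C[SiH:8](C)[N:2](c1ccc(Br)cc1)/[CH:7]=[CH:9]\[CH:6]=[O:3]`. As drawn, from left to right, this step is a 1,5-shift of a silyl group from oxygen to nitrogen.

Which bonds change, and between which atoms? Read across the two drawings. One bond forms, N2-Si8, and one breaks, O3-Si8. Between O3 and N2 lies a chain of three carbons, C6, C9 and C7, and each of the four bonds from O3 to N2 is drawn differently on the two sides. C6-O3 rises to a double bond. C9-C6 drops to a single bond. C7-C9 rises to a double bond. N2-C7 drops to a single bond. Are there formal charges to keep track of? None, on either side. And the bromine? It stays on the aromatic ring, para to the nitrogen, in both drawings. What is new at the reacting atoms on the right? O3 is now the oxygen of an aldehyde at C6, and N2 now bears three groups: the silyl group, the para-bromophenyl ring and C7.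

Counted from the reactant at its lowest located minimum; in this class one molecule passes through the saddle point; all at B3LYP-D3(BJ)/def2-SVP in the gas phase, the geometries and harmonic frequencies too. Zero-point energy is what a molecule's vibrations keep at absolute zero; a barrier takes in its change from starting point to saddle point. A correction of +0.4 kcal/mol leads from 7.7 kcal/mol in electronic energy to 8.1 kcal/mol with zero-point energy. Four in five of 46 counted reactions of the class show a correction from +0.3 kcal/mol to +0.9 kcal/mol, median +0.5 kcal/mol. For a further reaction of the class: its electronic barrier plus 0.5 kcal/mol, margin 0.4 kcal/mol: enough in at least four of five counted reactions. Here: 8.2 kcal/mol by the sum, 8.1 kcal/mol by the calculation: 0.1 kcal/mol apart, inside the margin.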